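Let us start with what is drawn on the board. One partner is `[O-:4][N+:8]#[C:7]Cl`, three atoms in a row, C7, N8 and O4, with a chlorine on C7 and the formal negative charge on O4. The other is `[CH2:6]=[CH:2]COC(=O)C=C`, which carries two alkene units. The one that reacts is C2 and C6: C6 is an unsubstituted methylene end, and C2 bears the methylene group that leads to the ester oxygen. The second alkene sits next to the carbonyl group and stays as it is. In the product `C=CC(=O)OC[C@@H:2]1[CH2:6][C:7](Cl)=[N:8][O:4]1` the bond C7-C6 forms and the bond O4-C2 forms, so a ring closes, and C6-C2 drops to a single bond while C7-N8 drops from a triple to a double bond.

What would one say about the energies from these structures alone? The forecaster reasoned that chlorine should make the dipole more electrophilic and so lower the barrier somewhat. It reasoned that a plain terminal alkene should cost little distortion, and that an electronic energy would carry no entropic penalty. For the reaction energy the forecaster argued that two pi bonds would be traded for two sigma bonds and a ring, so a strongly negative value was expected, and that chlorine would temper it slightly.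

Now we need a convention for the energies: what follows is electronic energy at ωB97M-V/def2-TZVP on geometries from B3LYP-D3(BJ)/def2-SVP in the gas phase wherever nothing else is named, with each barrier counted from the separated molecules. For the climb to the saddle point we then write down a barrier of 7.6 kcal/mol in electronic energy above the separated molecules at ωB97M-V/def2-TZVP//B3LYP-D3(BJ)/def2-SVP in the gas phase. Set against that number, the blind forecast of 12.5 kcal/mol for the barrier in electronic energy above the separated molecules at ωB97M-V/def2-TZVP//B3LYP-D3(BJ)/def2-SVP in the gas phase lies 4.9 kcal/mol over the calculated value. The product side comes out as a reaction energy of -62.6 kcal/mol in electronic energy between the separate, relaxed molecules of the two sides at ωB97M-V/def2-TZVP//B3LYP-D3(BJ)/def2-SVP in the gas phase. The blind forecast of -46.0 kcal/mol for the reaction energy in electronic energy between the separate, relaxed molecules of the two sides at ωB97M-V/def2-TZVP//B3LYP-D3(BJ)/def2-SVP in the gas phase lies 16.6 kcal/mol over the calculated value.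

From where do we count? The two partners also form a complex, and from that starting point the same saddle point shows a barrier of 13.1 kcal/mol in electronic energy above the complex of the two partners at ωB97M-V/def2-TZVP//B3LYP-D3(BJ)/def2-SVP in the gas phase. At the level of the geometries themselves, counted from the complex of the two partners the barrier in electronic energy at B3LYP-D3(BJ)/def2-SVP in the gas phase is 7.7 kcal/mol higher than counted from the separated molecules. Keep basis-set superposition in mind: with a double-zeta basis, partners that sit close use each other's basis functions, so the complex and the saddle point both come out a few kcal/mol too low relative to the separated molecules.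

Next we change the level and leave the geometries alone: keeping the structures of the saddle point and of the minima on both sides as B3LYP-D3(BJ)/def2-SVP gave them, the barrier in electronic energy above the separated molecules in the gas phase is 1.9 kcal/mol at B3LYP-D3(BJ)/def2-SVP, 7.6 kcal/mol at B3LYP/6-31G(d), 5.1 kcal/mol at B3LYP-D3(BJ)/def2-TZVP, 6.8 kcal/mol at ωB97X-D/def2-SVP and 7.6 kcal/mol at ωB97M-V/def2-TZVP. Taking the steps away from the geometry's own level one at a time, in electronic energy in the gas phase, the change from B3LYP-D3(BJ)/def2-SVP to B3LYP-D3(BJ)/def2-TZVP//B3LYP-D3(BJ)/def2-SVP raises the barrier, counted from the separated molecules, by 3.2 kcal/mol. With the other functional, in electronic energy in the gas phase, the change from B3LYP-D3(BJ)/def2-SVP to ωB97X-D/def2-SVP//B3LYP-D3(BJ)/def2-SVP raises the barrier, counted from the separated molecules, by 4.9 kcal/mol. And for the remaining one, in electronic energy in the gas phase, the change from B3LYP-D3(BJ)/def2-SVP to B3LYP/6-31G(d)//B3LYP-D3(BJ)/def2-SVP raises the barrier, counted from the separated molecules, by 5.6 kcal/mol.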